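`[CH2:4]=[N+:2]=[N-:8].CCN(C)[C:5]#[N:9]>>CCN(C)[C:5]1=[N:9][N:8]=[N:2][CH2:4]1`

`COC(=O)[CH:4]=[N+:2]=[N-:8].CCN(C)[C:5]#[N:9]>>CCN(C)[C:5]1=[N:9][N:8]=[N:2][C@@H:4]1C(=O)OC`

Read from left to right, both reactions drawn here are of one class: each is a 1,3-dipolar cycloaddition of a diazo compound to a cyano group.

Same in the hydrogen member and the methoxycarbonyl member: one partner is the cyanamide with an ethyl and a methyl group on its amino nitrogen, and its cyano group, C5 and N9, is the part that reacts. The other partner is a diazo compound in both, the chain C4, N2, N8, with a formal plus on N2 and a formal minus on N8. Two bonds form, C4-C5 and N8-N9, and as drawn no bond breaks. C4-N2 drops to a single bond, and C5-N9 goes from triple to double. The ring that closes has five atoms: C4, N2, N8, N9, C5.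

One thing differs. The hydrogen member starts from diazomethane, with two hydrogens on C4. The methoxycarbonyl member starts from methyl diazoacetate, where a methoxycarbonyl group takes the place of one of those hydrogens. That group stands directly on C4, an atom that gains a bond, and stays outside the ring. Each product is a triazole ring with three nitrogens in a row, N2, N8 and N9, and the amino group on C5. C4 ends up saturated: a methylene in the hydrogen member, a stereocentre bearing the ester in the methoxycarbonyl member.

Gaps of 1.0 kcal/mol or less are left uncalled; each structure is optimised at B3LYP-D3(BJ)/def2-SVP, and the harmonic frequencies are computed on it at the same level; for either member a barrier is the height above the separated molecules; the barriers are given at B3LYP-D3(BJ)/def2-SVP, in the gas phase, all of them; a free energy here means 298.15 K and an ideal gas at 1 atm for every molecule; the free energy, unlike the electronic energy, counts that two separate molecules give up free motion to reach one saddle point.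

The hydrogen member's barrier stands at 18.1 kcal/mol and the methoxycarbonyl member's at 20.4 kcal/mol in electronic energy: the two lie 2.3 kcal/mol apart, and the hydrogen member has the lower barrier.

In free energy the barrier is 31.6 kcal/mol for the hydrogen member and 35.2 kcal/mol for the methoxycarbonyl member, a gap of 3.6 kcal/mol with the hydrogen member as the lower.

Going from electronic energy to free energy, the barrier of the hydrogen member moves by +13.5 kcal/mol, that of the methoxycarbonyl member by +14.8 kcal/mol; with its sign, as the methoxycarbonyl member's barrier less the hydrogen member's, the gap reads +2.3 kcal/mol and then +3.6 kcal/mol: a move of 1.3 kcal/mol.

With 32 pairs of 31 reactions of this class counted, 13.7 kcal/mol is the median size of a barrier's move and 0.7 kcal/mol that of a gap's; eight of ten gaps move by 1.2 kcal/mol or less; 23 of the pairs have a gap that is called in electronic energy: in free energy the order is kept in 17 of these, turned round in none and too close to call in 6; the count takes in this pair too.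

Turning to a further pair of the class, carry the gap over from electronic energy to free energy unchanged and allow 1.2 kcal/mol, which covers eight cases of ten; against a gap's 0.7 kcal/mol, a barrier's own median move is 13.7 kcal/mol: twice as much or more; how true the harmonic treatment is lies outside these numbers.

This pair's own move of the gap, 1.3 kcal/mol, lies beyond the 1.2 kcal/mol that covers eight cases of ten; and the order stands: the lower barrier is the hydrogen member's in electronic energy and in free energy.

How often such an estimate holds was counted on some computed cases of the class; for further cases it may hold less often.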